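`C/[N:1]=[C:5](\C)[CH-:6][N+:4]#[C:8]c1cccc(C(F)(F)F)c1`

What do the drawn structures of this step say about the groups at the reacting atoms, the bonds that are new and the bonds that are gone?

The reacting atoms are N1 and C8, the two ends of an open chain, and in `C/[N:1]=[C:5](\C)[CH-:6][N+:4]#[C:8]c1cccc(C(F)(F)F)c1>>C[n:1]1[c:5](C)[cH:6][n:4][c:8]1-c1cccc(C(F)(F)F)c1` N1 carries a methyl group while C8 carries a phenyl ring with a trifluoromethyl group meta to the point of attachment.

As drawn, from left to right, this step is a ring closure of a C-imidoyl nitrile ylide to an imidazole.

The left side, `C/[N:1]=[C:5](\C)[CH-:6][N+:4]#[C:8]c1cccc(C(F)(F)F)c1`, is one open-chain molecule with two formal charges, plus on N4 and minus on C6. C5, the neighbour of N1 in the chain, bears a second methyl group, and C6 bears one hydrogen. N1 is joined to C5 by a double bond, and C8 is joined to N4 by a triple bond. The right side, `Cc1cnc(-c2cccc(C(F)(F)F)c2)n1C`, is one molecule, an imidazole with five ring atoms.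

The new bond on the product side is C8-N1, and it closes the ring by joining the two chain ends. No connection between two atoms is gone on the product side. In a Kekulé drawing of the ring, C8-N4 drops to a double bond, C5-N1 drops to a single bond and C6-C5 rises to a double bond. The plus on N4 and the minus on C6 have no counterpart on the product side.

The geometries, the harmonic frequencies and the energies all come from one level, B3LYP-D3(BJ)/def2-SVP in the gas phase; each reaction energy is the difference between the reactant and the product, each at its lowest located minimum: what the product side has, less what the reactant side has; the class is one in which one molecule becomes another. In electronic energy the reaction energy is -61.3 kcal/mol, with zero-point energy -58.1 kcal/mol: this step's correction comes to +3.2 kcal/mol. Every vibration keeps some energy even at absolute zero, its zero-point energy; no molecule is gained or lost here, so the correction reflects stiffer or softer vibrations, not more or fewer of them. Across all classes, over 14,077 computed steps in which one molecule becomes another (none larger than 26 non-hydrogen atoms), the corrections have their median at 0.0 kcal/mol; -0.9 kcal/mol to +1.8 kcal/mol holds four in five; a step of an unknown class can go by its electronic reaction energy alone, give or take 1.8 kcal/mol. Counting this class alone, 43 steps give a median correction of +3.0 kcal/mol, four in five between +2.7 kcal/mol and +3.3 kcal/mol; this step lies inside that range. Knowing the class sharpens the estimate: add 3.0 kcal/mol to the electronic reaction energy of a further step to reach the one with zero-point energy, margin 0.3 kcal/mol (how far that range reaches from its median); the margins told here describe the correction's spread, not the reaction energy's accuracy. On this step the coarser rule adds nothing: -61.3 kcal/mol against -58.1 kcal/mol computed, 3.2 kcal/mol apart, outside the coarser rule's margin of 1.8 kcal/mol. The class's rule, worked likewise: -61.3 kcal/mol plus 3.0 kcal/mol gives -58.3 kcal/mol, 0.2 kcal/mol from the computed -58.1 kcal/mol, inside the class's margin of 0.3 kcal/mol; of the two the class's rule lands nearer.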